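On seeing `CC(C)[CH2:1][C:9](=[O:7])[N-:3][N+:6](C)(C)C>>CC(C)[CH2:1][N:3]=[C:9]=[O:7].C[N:6](C)C`, the forecaster reasoned that one transition state should carry the whole change. The reactant has a formal negative charge on N3 and a formal positive charge on N6. N3 is bonded to the acyl carbon C9 and to N6, which bears three methyl groups. C9 holds the carbonyl oxygen O7 and C1, the methylene end of the isobutyl group. In the products, C1 stands on N3, N3 is double-bonded to C9, C9 is double-bonded to O7, and N6 has left as trimethylamine. So C1-N3 forms, while C1-C9 and N3-N6 break. The step drawn here, read from left to right, is a Curtius-type rearrangement of an N-acyl aminimide, the carbon group passing from the acyl carbon to nitrogen as the tertiary amine leaves.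

The forecaster reasoned that delocalisation of the charge on N3 into the carbonyl should make the reactant a comfortable minimum and should raise the barrier. The forecaster thought that trimethylamine would be a good leaving group because it departs as a neutral, stable molecule. It expected this to hold the barrier down. The forecaster judged C1 a middling migrating group, since a primary alkyl carbon would have to bear partial positive character while bridging C9 and N3. The forecaster concluded that the isocyanate with its cumulated double bonds would be very stable and that the step should release much energy. The forecaster inferred that the transition state would be central. The forecaster pictured C1 bridged between C9 and N3, with C1-C9 stretched and C1-N3 formed to similar lengths. The forecaster judged that these effects would settle the barrier at one definite figure.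

The optimised saddle point has a single imaginary frequency of 546i cm-1. The starting geometry of the two bonds to be broken is C1-C9 measuring 1.52 Å at the reactant end of the path and N3-N6 measuring 1.47 Å. For the bond leaving the acyl carbon, the saddle point has C1-C9 measuring 1.77 Å at the transition state, and the forecast of 2.05 Å for C1-C9 is 0.28 Å longer than the calculated value. The path ends with C1-N3 measuring 1.44 Å at the product end of the path. On the way there, the saddle point has C1-N3 measuring 2.02 Å at the transition state, and the forecast of 2.05 Å for C1-N3 is 0.03 Å longer than the calculated value and counts as a hit. The bond to the leaving amine stands at the saddle point with N3-N6 measuring 2.24 Å.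

How far has each bond come? Here by bond order is meant the Wiberg bond order in the IAO basis, by charge the IAO charge, at B3LYP-D3(BJ)/def2-SVP. The saddle point has C1-N3 with a bond order of 0.34 at the transition state, C1-C9 with a bond order of 0.50 and N3-N6 with a bond order of 0.22. In terms of progress, C1-N3 has made 33% of its change in bond order, C1-C9 has made 48% of its change in bond order and N3-N6 has made 77% of its change in bond order. The three forming and breaking bonds have made 53% of their change in bond order on average, and the blind forecast that the transition state would be central holds: the transition state is central. At the transition state, C1-N3 is less advanced than N3-N6, and N3-N6 is further along than C1-C9 at the transition state. The atoms of the breaking link carry charges as well: N6 has 0.17 e on N6 at the reactant end of the path and then -0.13 e on N6 at the transition state, and N3 has -0.47 e on N3 at the reactant end of the path and then -0.32 e on N3 at the transition state.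

The energies remain, and the level is ωB97X-D/def2-TZVP//B3LYP-D3(BJ)/def2-SVP in the gas phase and the energies are given in enthalpy, unless something else is named; a barrier is counted from the minimum at the reactant end of the path. Between the two ends, the calculation gives a -26.5 kcal/mol reaction energy in enthalpy between the minima at the two ends of the path at ωB97X-D/def2-TZVP//B3LYP-D3(BJ)/def2-SVP in the gas phase. For the climb to the saddle point, on the geometries optimised at B3LYP-D3(BJ)/def2-SVP, the saddle point's and those of the minima on both sides, the barrier in enthalpy above the minimum at the reactant end of the path in the gas phase comes to 29.6 kcal/mol at B3LYP-D3(BJ)/def2-SVP, 26.6 kcal/mol at B3LYP/6-31G(d), 27.0 kcal/mol at B3LYP-D3(BJ)/def2-TZVP, 35.6 kcal/mol at ωB97X-D/def2-SVP and 32.7 kcal/mol at ωB97X-D/def2-TZVP. The blind forecast of 32.0 kcal/mol for the barrier in enthalpy above the minimum at the reactant end of the path at ωB97X-D/def2-TZVP//B3LYP-D3(BJ)/def2-SVP in the gas phase lies 0.7 kcal/mol under the calculated value and counts as a hit.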